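We begin with what the forecaster could see, the drawn structures and the bonds that change, and with what it could not see, any number of the calculation. Let us put the step on the board as drawn: `c1ccc(cc1OC)Cn1c(=O)n2c(n[n:8]1)c(C(N)=O)nc2.[CH3:2][Cl:1]>>c1c(cc(cc1)Cn1[n+:8](nc2n(c1=O)cnc2C(N)=O)[CH3:2])OC.[Cl-:1]`. On the left we have two neutral molecules, the substrate and the chloromethane. On the right we have a cation and a chloride anion. In the substrate N8 is a ring nitrogen with two nitrogen neighbours, and one of those neighbours carries the methoxybenzyl group through a methylene link. In the chloromethane C2 is bonded to Cl1. N8-C2 forms and C2-Cl1 breaks. In the product N8 carries the methyl group and a formal positive charge. The drawing shows a halide displacement at carbon by the ring nitrogen of a pyridine-type heteroarene.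

The forecaster reasoned that N8 would be a poor nucleophile in an electron-poor fused ring system. It reasoned that the charge separation would make the step strongly uphill. The forecaster judged that the barrier for this nitrogen should stand clearly above that of a good amine. It reasoned that a weak nucleophile and an unstable product would push the transition state late. The carbon-chlorine bond should be stretched beyond its normal length, and the forming bond from N8 to C2 should be somewhat longer than a finished bond of its type.

Now we turn to the calculation. The source of geometries and energies is a neural network potential, OrbMol v2. For everything below, gas-phase electronic energy is meant, measured from the separated molecules, except where stated. How high is the climb for this step? The computation yields a barrier that comes to 43.8 kcal/mol. The blind guess of 40.0 kcal/mol for the barrier lay 3.8 kcal/mol too low. The path was followed from a single initial conformer.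

Now we look at the bonds themselves, and here charges and Wiberg bond orders are those of GFN2-xTB. How far has each bond changed at the saddle point? The optimised structure carries an N8-C2 bond order of 0.61 in the transition structure and a C2-Cl1 bond order of 0.27.

Next we compare lengths, and we take the new bond. In the product we read N8-C2 measuring 1.47 Å at the path's product end, and the saddle point has N8-C2 at 1.77 Å in the transition state. The guess of 1.92 Å for N8-C2 proved 0.15 Å too long. That leaves the bond that breaks. In the reactant we read C2-Cl1 measuring 1.79 Å at the path's start, and the saddle point has C2-Cl1 measuring 2.46 Å at the saddle point. The guess of 2.42 Å for C2-Cl1 came out 0.04 Å too short. The potential was built to copy ωB97M-V/def2-TZVPD.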